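`C[C:6](=[S:3])[O:9][c:5]1ccc(Oc2ccccc2)cc1`

Around C6 of `C[C:6](=[S:3])[O:9][c:5]1ccc(Oc2ccccc2)cc1` stand a methyl group, S3 joined by a double bond, and O9 joined by a single bond. O9 carries the aryl ring through C5, and the ring position opposite C5 bears a phenoxy group. In the product, `C[C:6]([S:3][c:5]1ccc(Oc2ccccc2)cc1)=[O:9]`, C6 still holds the methyl group, but S3 now carries the aryl ring at C5, and O9 is the doubly bonded atom. The step drawn here, read from left to right, is a 1,3 shift of an aryl group from oxygen to sulfur in O-aryl thiono compounds. Setting the two structures side by side, C5-S3 forms and C5-O9 breaks, while O9-C6 rises to a double bond and C6-S3 drops to a single bond. The phenoxy group stays on the ring throughout, and the methyl group stays on C6.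

The saddle point between these structures and the minima on both sides were optimised at B3LYP-D3(BJ)/def2-SVP, and every further level discussed here is a single point on those structures. How high is the barrier to this shift at the level of the optimisation? What do the two single-point levels give for the same step, and how far do their numbers differ from the first?

The setting, unless another is named: electronic energy, B3LYP-D3(BJ)/def2-SVP, the gas phase, with a barrier measured from the reactant at its lowest located minimum. For the passage of the aryl group from O9 to S3, the calculation gives a barrier of 42.8 kcal/mol at B3LYP-D3(BJ)/def2-SVP in the gas phase, in electronic energy, above the reactant at its lowest located minimum. The first single point returns a barrier of 47.1 kcal/mol at M06-2X/6-311+G(d,p)//B3LYP-D3(BJ)/def2-SVP in the gas phase, in electronic energy, above the reactant at its lowest located minimum. The second single point yields a barrier of 47.1 kcal/mol at ωB97X-D/def2-SVP//B3LYP-D3(BJ)/def2-SVP in the gas phase, in electronic energy, above the reactant at its lowest located minimum.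

A second question concerns the far end of the path: what separates the product from the reactant? The optimised minima have a reaction energy of -11.5 kcal/mol at B3LYP-D3(BJ)/def2-SVP in the gas phase, in electronic energy, between the reactant and the product, each at its lowest located minimum. The first single point on those minima comes to a reaction energy of -11.3 kcal/mol at M06-2X/6-311+G(d,p)//B3LYP-D3(BJ)/def2-SVP in the gas phase, in electronic energy, between the reactant and the product, each at its lowest located minimum. The second gives a reaction energy of -10.9 kcal/mol at ωB97X-D/def2-SVP//B3LYP-D3(BJ)/def2-SVP in the gas phase, in electronic energy, between the reactant and the product, each at its lowest located minimum.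

What remains is the difference between each single-point barrier and the barrier at the level of the optimisation, taken in the order used so far. For the first single point, from B3LYP-D3(BJ)/def2-SVP to M06-2X/6-311+G(d,p)//B3LYP-D3(BJ)/def2-SVP the barrier, counted from the reactant at its lowest located minimum, rises by 4.3 kcal/mol; both barriers are in electronic energy in the gas phase. For the second, from B3LYP-D3(BJ)/def2-SVP to ωB97X-D/def2-SVP//B3LYP-D3(BJ)/def2-SVP the barrier, counted from the reactant at its lowest located minimum, rises by 4.3 kcal/mol; both barriers are in electronic energy in the gas phase.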